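`[cH:4]1cc[cH:12][c:8]([c:1]1-[c:11]1[cH:3]ccc[c:14]1-[c:9]1[cH:6]cccc1)/[CH:13]=[N:10]/N[C@H]1C[C@H](CNC1)C(=O)O`

Look first at C1-C11, the bond that joins the benzene ring carrying the hydrazone unit to the benzene ring carrying a phenyl group. `[cH:4]1cc[cH:12][c:8]([c:1]1-[c:11]1[cH:3]ccc[c:14]1-[c:9]1[cH:6]cccc1)/[CH:13]=[N:10]/N[C@H]1C[C@H](CNC1)C(=O)O` Behind both energies and geometries stands OrbMol v2, a neural network potential. From C13 a double bond runs to N10, and N10 leads through another nitrogen to a piperidine ring with a carboxylic acid group. What kind of motion is this? The step is the passage of two joined aromatic rings through a common plane. Which neighbours does the drawing give you? Of the four atoms beside the axis, C8 bears an alkene or imine carbon, C4 bears a hydrogen, C14 bears an aryl ring and C3 bears a hydrogen. Which pairs meet on the way through? In the flat form C8 lines up with C3, and C4 with C14. A second flat form, C8 beside C14, was left out. Keep those pairs in mind as you read the forecast.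

The forecaster studied the drawing and saw one large group and one hydrogen on each ring. It judged the passage with the large groups on opposite sides to be the easier one, yet that passage still forced a pair of severe contacts at once, with the hydrazone carbon C13 pressing on H3 and the phenyl carbon C9 pressing on H4. It compared this with a biphenyl bearing a methyl group on each ring. Both groups were flat and could partly escape, it reasoned, with the phenyl turning almost upright on its ring and the hydrazone tilting away from H3, while the central bond stretched, the outer bonds splayed and the rings bowed. Those reliefs took the barrier somewhat below the methyl case, it decided, though lost conjugation in the hydrazone added a little back and the gain from conjugation between the rings counted for little. For the start, it reasoned that the large groups forced a wide twist, but that a dispersive contact between the phenyl and the hydrazone held the fold short of perpendicular.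

Now for the energies. Energies are gas-phase electronic energy, counted from the first minimum. End minus start comes to 0.2 kcal/mol, and the two count as level. What does the climb cost? The calculation shows a barrier of 18.0 kcal/mol. The barrier is that of a single starting conformer. The guess of 15.0 kcal/mol for the barrier lay 3.0 kcal/mol too low.

How does the axis move? The twist about C1-C11 runs from about 70° through 3° in the transition structure to about 75°. The forecast of 66° for the twist at the start was about 4° too narrow. The torsion C8-C1-C11-C14 measures 176° at the saddle point. What happens at the contacts? Where C8 passes C3, H13···H3 closes to 2.03 Å in the transition structure. Where C4 passes C14, the nearest approach is H4···C9 at 2.15 Å. At the saddle point C1-C11 stands at 1.51 Å; it is 1.49 Å before the turn and 1.49 Å after the turn. Do the neighbouring groups sit still? The group joined through C13-C8 turns as well. The group joined through C14-C9 turns as well. One last word on the numbers you have just read. The potential approximates ωB97M-V/def2-TZVPD.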